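`COC(=O)[C:1](C(=O)OC)=[S+:7][O-:4].CC(=O)[C:5]#[CH:9]`

Five atoms make up the ring in which the bonds change: C1, S7, O4, C5 and C9. The step as drawn is `COC(=O)[C:1](C(=O)OC)=[S+:7][O-:4].CC(=O)[C:5]#[CH:9]>>COC(=O)[C:1]1(C(=O)OC)[S:7][O:4][C:5](C(C)=O)=[CH:9]1`. The step drawn here, read from left to right, is a 1,3-dipolar cycloaddition of a sulfine (a thiocarbonyl oxide) to an alkyne. Partner A is `COC(=O)[C:1](=[S+:7][O-:4])C(=O)OC`, which bears C1, O4 and S7, and partner B is `[CH:9]#[C:5]C(C)=O`, which bears C5 and C9.

Reading the drawing, C1 carries two methyl ester groups and a double bond to S7, which bears a formal plus charge, and O4 sits on S7 with a formal minus charge. On the other side, C5 carries the acetyl group and C9 carries the alkyne hydrogen. Two bonds form: C1-C9 and O4-C5. In the drawn product C1-S7 drops to a single bond, and the triple bond C9-C5 has become a double bond in the ring. With the ester groups on C1 and the acetyl group on C5, do the two new bonds grow at one pace, or does one run ahead? Which partner gives electrons to the other, and what does each pay to bend into shape? How high is the climb, and where does it end?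

Start with the geometry. The saddle point shows lengths of 2.05 Å for C1-C9 and 2.42 Å for O4-C5 at the transition state. The finished ring has C1-C9 at 1.51 Å at the product end of the path and O4-C5 at 1.36 Å. To judge how far each bond has come, note that the bond orders are of Wiberg's kind, in the IAO basis and the charges are IAO charges, at B3LYP-D3(BJ)/def2-SVP. In the calculation, C1-C9 stands at 42% of its change in bond order at the transition state, and O4-C5 stands at 19% of its change in bond order. Along the path C1-C9 changes before O4-C5, and the path runs in one stage. The saddle point carries a single imaginary frequency of 407i cm-1, and of the stretching of the two forming bonds in the imaginary mode, C1-C9 makes up 83%. Where does this structure lie between the two ends of the reaction? The saddle point is early.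

Now the electrons and the energies. For these, here the level is ωB97M-V/def2-TZVP//B3LYP-D3(BJ)/def2-SVP in the gas phase, energies are told in free energy (harmonic, 1 atm) and a barrier is measured from the separated molecules, save where something else is named. Which way do the electrons run? The gap from the HOMO of partner B to the LUMO of partner A at B3LYP-D3(BJ)/def2-SVP, 4.0 eV, is smaller than the gap from the HOMO of partner A to the LUMO of partner B at B3LYP-D3(BJ)/def2-SVP, 5.7 eV. At the saddle point itself, partner B has given up 0.04 e of charge at the transition state, and partner A has taken up 0.04 e of charge at the transition state.

What does the bending cost? The electronic distortion energy of partner A at B3LYP-D3(BJ)/def2-SVP in the gas phase, 16.0 kcal/mol, is larger than that of partner B, 7.4 kcal/mol. Set against that cost stands an electronic interaction energy of -16.0 kcal/mol between the two distorted partners at the transition state at B3LYP-D3(BJ)/def2-SVP in the gas phase.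

How high is the climb, then? The calculation gives the step a barrier that comes to 34.0 kcal/mol in free energy (harmonic, 1 atm) above the separated molecules at ωB97M-V/def2-TZVP//B3LYP-D3(BJ)/def2-SVP in the gas phase. And where does it end? Computed for the whole step, the two sides stand apart by a reaction energy of -40.2 kcal/mol in free energy (harmonic, 1 atm) between the separate, relaxed molecules of the two sides at ωB97M-V/def2-TZVP//B3LYP-D3(BJ)/def2-SVP in the gas phase.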